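`C/[N:5]=[C:6](\c1ccc(-c2ncco2)cc1)[N:4]=[N+:9]=[N-:3]`

The one bond to be made is N5-N3, which joins the imine nitrogen to the terminal nitrogen of the azide group, and no bond is broken as drawn. The new bond closes a ring within a single molecule. In the same step C6-N4, drawn as a single bond in the reactant, gains double-bond character, while N5-C6 and N4-N9, drawn as double bonds there, lose it.

The reactant is `C/[N:5]=[C:6](\c1ccc(-c2ncco2)cc1)[N:4]=[N+:9]=[N-:3]`. Its central carbon, C6, has three neighbours: N5, N4 and a benzene ring. N5 carries a methyl group and has no other substituent. N4 is the inner nitrogen of the azide chain, N9 the middle one and N3 the outer one. In the structure as drawn, N9 bears the formal positive charge and N3 the formal negative charge. The benzene ring is para-disubstituted: one ring carbon is bonded to C6, and the carbon opposite it carries an oxazole ring, attached through the carbon that lies between the oxazole oxygen and nitrogen.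

The product is `C[n:5]1[c:6](-c2ccc(-c3ncco3)cc2)[n:4][n:9][n:3]1`, a tetrazole. It contains a five-membered ring of four nitrogens and one carbon, and it is drawn with no formal charges. Going round this ring from the methylated nitrogen, the atoms run N5, C6, N4, N9, N3 and back to N5. The methyl group stays on N5, now a ring nitrogen, and the benzene ring stays on C6, now the ring carbon. N4, N9 and N3 carry no substituent. The benzene ring and the oxazole ring are drawn the same way on both sides of the reaction, with the oxazole still in the para position.

As drawn, this reaction is an azide-tetrazole ring closure; a card of that class is counted over 32 such reactions that we have computed ourselves, each with a path that joins its two ends; all of them start from an N-methylbenzimidoyl azide with a group in the para position. At ωB97M-V/def2-TZVP//B3LYP-D3(BJ)/def2-SVP in the gas phase, all energies are electronic; a barrier counts from the minimum at the reactant end of the path. On the card the middle eight tenths of the barriers run from 13.7 kcal/mol to 13.9 kcal/mol, around a median of 13.8 kcal/mol. As an estimate for a member left out, the median of the others has a mean absolute error of 0.1 kcal/mol; for 100% of the members it lies within two kcal/mol. This reaction's own estimate, made without it, is 13.8 kcal/mol. Its calculated barrier is 13.8 kcal/mol. Among the card's barriers this one lies at the lower edge of the span that holds eight of ten. The estimate came out exactly right, to the tenth; the card's mean error is 0.1 kcal/mol. At the saddle point, for N5-N3 the card's middle eight tenths run from 2.19 Å to 2.20 Å, the card's estimate is 2.20 Å, the calculated length 2.20 Å. By how far its bonds have changed, this is an early transition state.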